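Two bonds are at stake, as the labels in `C1[C@@H](NC(c2ccc(Cl)cc2)=O)CC[N:8]1[C@H]1[C@H](C)CCC1.C[CH2:1][Br:9]>>C[C@@H]1CCC[C@H]1[N@+:8]1([CH2:1]C)CC[C@H](NC(=O)c2ccc(Cl)cc2)C1.[Br-:9]` mark them: N8-C1 forms and C1-Br9 breaks. As drawn, the step is a substitution of halide by a tertiary amine.

In the substrate N8 is a ring nitrogen with three bonds to carbon: two within its ring and one to a carbon of the second ring, which bears the methyl group. In the bromoethane C1 is the methylene carbon, bonded to Br9 and to the methyl group. In the product N8 has four bonds to carbon and a formal positive charge, and Br9 stands apart as bromide. The amide group and the chlorinated benzene ring are drawn the same on both sides.

One saddle point lies between these two sides. How high is it, and which of its numbers is "the barrier"? In what comes next, barriers count from the separate molecules, as gas-phase electronic energy, where nothing else is named. Behind structures and energies stands a neural network potential named OrbMol v2. The calculation puts this step at a 23.8 kcal/mol barrier above the separated molecules, in electronic energy. The path was traced from one initial conformer.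

What becomes of that number when the kind of energy changes? The next kind here is free energy, with its low modes treated after Grimme. In that treatment the entropy of each vibration lies between that of a harmonic oscillator and that of a free rotor, and the softer the vibration, the closer it comes to the rotor, while zero-point energy and enthalpy stay harmonic. Free energy (Grimme's treatment of low modes, 298 K, 1 atm) instead of electronic energy raises the barrier from the separate molecules by 14.2 kcal/mol. The saddle point then stands at a 38.0 kcal/mol barrier above the isolated molecules, in free energy.

From where is the barrier counted? The two partners can be taken apart from each other, or as the pair that they form, a minimum with an energy of its own. How far apart do these two zeros lie? The electronic barrier is 4.4 kcal/mol higher from the partners' complex than from the isolated molecules. The calculation shows a 28.2 kcal/mol barrier above the two partners' complex, in electronic energy. Beside it stands a 30.8 kcal/mol barrier above the two partners' complex, in free energy. The potential was built to copy ωB97M-V in def2-TZVPD.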